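Take the four-membered ring on the left of this drawing: `CO[C:5]1=[N:9][C@@H:4](c2ccoc2)[CH2:2]1>>CO[C:5](/[N:9]=[CH:4]/c1ccoc1)=[CH2:2]`. You can read the groups straight off it. A methoxy group sits on C5, a furan ring sits on C4, and C4 also keeps one hydrogen, while C2 is a methylene with two hydrogens. N9 carries no substituent; it links C5 and C4. What has to change? C2-C4 breaks. C2-C5 rises to a double bond, N9-C4 rises to a double bond, and C5-N9 drops to a single bond. The step drawn here, read from left to right, is a four-electron ring opening of a 1-azetine.

Now put your questions. How far has the ring come apart at the transition state? Have the other three bonds moved by the same amount? And does C2 or C4 take up charge as the two separate?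

Start with the length. The optimised structures have C2-C4 at 1.57 Å at the reactant end of the path and C2-C4 at 2.16 Å at the transition state. For the other bonds you need a measure, and here by bond order is meant the Wiberg bond order in the IAO basis, by charge the IAO charge, at B3LYP-D3(BJ)/def2-SVP. The breaking bond shows a C2-C4 bond order of 0.53 at the transition state, and C2-C4 stands at 48% of its change in bond order. The other three bonds carry a C2-C5 bond order of 1.25, an N9-C4 bond order of 1.25 and a C5-N9 bond order of 1.49.

What about the charge on the two ends of the breaking bond? The reactant has a charge of -0.30 e on C2 at the reactant end of the path and a charge of 0.03 e on C4. The saddle point has a charge of -0.40 e on C2 at the transition state and a charge of 0.05 e on C4.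

Where does that structure stand on the path? The saddle point is central, and the path has a single stage.

Then the height: what does it cost you to get there? Barriers are counted from the minimum at the reactant end of the path; unless something else is named they are given in electronic energy, in the gas phase, at ωB97M-V/def2-TZVP//B3LYP-D3(BJ)/def2-SVP. The calculation gives a barrier of 33.8 kcal/mol in electronic energy above the minimum at the reactant end of the path at ωB97M-V/def2-TZVP//B3LYP-D3(BJ)/def2-SVP in the gas phase. And with a continuum around the molecule? Going from the gas phase to the SMD (solvation model based on density) continuum model of acetonitrile at B3LYP-D3(BJ)/def2-SVP, in electronic energy, raises the barrier, counted from the reactant at its lowest located minimum, by 1.4 kcal/mol.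

Where does the step end? The path closes with a reaction energy of 5.4 kcal/mol in electronic energy between the minima at the two ends of the path at ωB97M-V/def2-TZVP//B3LYP-D3(BJ)/def2-SVP in the gas phase.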